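What did the forecaster have to work with? It saw the structures, the bonds that change, the level and the medium, and it saw no number of the calculation. No distance, charge or energy was open to it.

The reaction as drawn is `C[S:4]C.CC[CH:5](CC)[Br:1]>>CC[CH:5](CC)[S+:4](C)C.[Br-:1]`. The step drawn here, read from left to right, is a bimolecular alkylation of a sulfide by an alkyl halide to a sulfonium salt. Partner A is `C[S:4]C`, which bears S4, and partner B is `CC[CH:5]([Br:1])CC`, which bears Br1 and C5. On the left stand two neutral molecules. S4 carries two methyl groups, and C5 carries a hydrogen, two ethyl groups and Br1. On the right, S4 carries a formal positive charge and three carbon groups, and Br1 stands alone as an anion. S4-C5 forms and C5-Br1 breaks.

What needs answering at this point? There are three things: how high the barrier is, how long the two changing bonds are at the transition state, and where that transition state sits between the two ends.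

The forecaster thought that the two ethyl groups on C5 and the two methyl groups on sulfur would obstruct the approach of the sulfur. It reasoned that a soft sulfur and a good leaving group would keep the barrier from being very high. It also reasoned that the need to build separated charge would push the barrier up. The forecaster expected the two partial bonds to be of similar extension, since sulfur and bromine are heavy atoms of comparable size. It reasoned that neutral molecules going to separated charges would put the transition state past the midpoint. The forecaster concluded that the transition state would be late.

Before any height can be trusted, its terms have to be fixed. Unless something else is named, an energy here is an electronic energy at ωB97M-V/def2-TZVP on geometries from B3LYP-D3(BJ)/ma-def2-SVP (with p functions on hydrogen) in a conductor-like polarizable continuum model of acetonitrile, and a barrier is counted from the separated molecules; the geometries were optimised in that medium too.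

How do the two sides of the equation compare? The calculation has a reaction energy in electronic energy between the separate, relaxed molecules of the two sides at ωB97M-V/def2-TZVP//B3LYP-D3(BJ)/ma-def2-SVP (with p functions on hydrogen) in a conductor-like polarizable continuum model of acetonitrile that comes to -6.3 kcal/mol.

And the barrier? A first figure is a barrier in electronic energy above the separated molecules at B3LYP-D3(BJ)/ma-def2-SVP (with p functions on hydrogen) in a conductor-like polarizable continuum model of acetonitrile that comes to 10.3 kcal/mol. The companion figure is a barrier in electronic energy above the separated molecules at ωB97M-V/def2-TZVP//B3LYP-D3(BJ)/ma-def2-SVP (with p functions on hydrogen) in a conductor-like polarizable continuum model of acetonitrile that comes to 17.3 kcal/mol. The blind forecast of 24.0 kcal/mol for the barrier in electronic energy above the separated molecules at ωB97M-V/def2-TZVP//B3LYP-D3(BJ)/ma-def2-SVP (with p functions on hydrogen) in a conductor-like polarizable continuum model of acetonitrile lies 6.7 kcal/mol over the calculated value.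

Does the cost of reaching the saddle-point geometry fall on one partner? The electronic distortion energy of partner B at B3LYP-D3(BJ)/ma-def2-SVP (with p functions on hydrogen) in a conductor-like polarizable continuum model of acetonitrile, 20.7 kcal/mol, is larger than that of partner A, 0.1 kcal/mol. Set against this distortion is an electronic interaction energy of -10.6 kcal/mol between the two distorted partners at the transition state at B3LYP-D3(BJ)/ma-def2-SVP (with p functions on hydrogen) in a conductor-like polarizable continuum model of acetonitrile.

Now the geometry, and first the bond that must break. The path starts with a C5-Br1 distance of 2.03 Å at the reactant end of the path, and the saddle point has a C5-Br1 distance of 2.75 Å at the transition state. The forecast of 2.45 Å for C5-Br1 is 0.30 Å shorter than the calculated value.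

The new bond comes next. The optimised structures give an S4-C5 distance of 1.87 Å at the product end of the path, and then an S4-C5 distance of 2.72 Å at the transition state. The forecast of 2.45 Å for S4-C5 is 0.27 Å shorter than the calculated value.

Is there a halt anywhere on the way? The path has a single stage, and its saddle point has a single imaginary frequency of 260i cm-1. What moves in that mode? Of the stretching of the two forming and breaking bonds in the imaginary mode, S4-C5 makes up 55%, and of the stretching of the two forming and breaking bonds in the imaginary mode, C5-Br1 makes up 45%. The three reacting atoms form an angle S4-C5-Br1 of 151° at the transition state.

Lengths leave the electrons out of account, so the next question concerns them. For the bonding itself, by bond order is meant the Wiberg bond order in the IAO basis, by charge the IAO charge, at B3LYP-D3(BJ)/ma-def2-SVP (with p functions on hydrogen).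

Where has the charge gone? On the bromine, the calculation has Br1 with a charge of -0.19 e at the reactant end of the path, and then Br1 with a charge of -0.73 e at the transition state. The sulfur shows S4 with a charge of 0.05 e at the reactant end of the path, and then S4 with a charge of 0.20 e at the transition state. The carbon between them shows C5 with a charge of -0.07 e at the reactant end of the path, and then C5 with a charge of 0.10 e at the transition state. Counted by molecule, partner A has given up 0.22 e of charge at the transition state, and partner B has taken up 0.22 e of charge at the transition state.

What remains of the two bonds at the saddle point? The structure has an S4-C5 bond order of 0.27 at the transition state and a C5-Br1 bond order of 0.32. How much of the whole change is that? S4-C5 has made 29% of its change in bond order, and C5-Br1 has made 65% of its change in bond order. On average the two forming and breaking bonds stand at 47% of their change in bond order.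

That leaves the place of the saddle point between the two ends. The blind forecast that the transition state would be late does not hold: the transition state is central.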